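Two drawings to start with. `O[C@H:8]([CH3:6])[C@@H:1]1[O:9][CH2:4]1>>O/[CH:8]=[CH:1]/[CH3:6].[O:9]=[CH2:4]` is the first reaction. `OC1C[N:5]([CH3:11])[CH2:10]1>>O[C@H]1C[N+:5]([CH2-:11])=[CH:10]1.[H][H]` is the second reaction. I take them one at a time.

I stay with the first reaction. What goes in? One molecule, `O[C@H:8]([CH3:6])[C@@H:1]1[O:9][CH2:4]1`. It has a three-membered ring made of C1, O9 and C4, an epoxide. C4 is a methylene group. C1 bears one hydrogen and a side chain. The side chain starts at C8. C8 holds a hydroxyl group, a hydrogen and the methyl group C6. I have an alcohol right next to an epoxide.

Now the bonds, one by one. C6-C8 breaks. C6-C1 forms. The methyl group moves from C8 to its neighbour C1. C1-C4 breaks. C1-O9 breaks. That takes C1 out of the ring altogether. C4 and O9 stay joined, and C4-O9 rises to a double bond. C8-C1 rises to a double bond too. I count: one bond forms, three break.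

What is there at the end? `O/[CH:8]=[CH:1]/[CH3:6]`, an enol with the hydroxyl group on C8 and the methyl group C6 on C1. And `[O:9]=[CH2:4]`, formaldehyde. The ring is gone. One molecule has become two. Every hydrogen stays on the atom that bore it at the start. How high is the barrier for all this? I fix the convention, then I look at the numbers.

The level is ωB97M-V/def2-TZVP on geometries from B3LYP-D3(BJ)/def2-SVP in the gas phase throughout; each barrier is counted from the minimum at the reactant end of the path. Temperature 298.15 K; zero-point and thermal terms from the frequencies at B3LYP-D3(BJ)/def2-SVP. The barrier of the first reaction, kind by kind, in kcal/mol: 74.7 (electronic energy), 71.8 (with zero-point energy), 72.0 (enthalpy), 71.5 (free energy, harmonic, 1 atm), 71.5 (free energy, low modes after Grimme, 1 M).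

Now the second reaction. What goes in is `OC1C[N:5]([CH3:11])[CH2:10]1`. It is a four-membered ring with one nitrogen, N5. N5 bears a methyl group outside the ring, C11. H11 is one of the hydrogens on C11. C10 is a ring methylene group joined to N5, and H10 is one of its hydrogens. The one ring carbon that is not joined to N5 holds a hydroxyl group.

The bonds again. C11-H11 breaks. C10-H10 breaks. H11-H10 forms. The two hydrogens leave as `[H][H]`. N5-C10 rises to a double bond. I count: one bond forms, two break. At the saddle point the reacting atoms form a ring of five atoms: H11, C11, N5, C10, H10.

What remains is `O[C@H]1C[N+:5]([CH2-:11])=[CH:10]1`. The four-membered ring is still there. N5 now carries a formal positive charge, C11 a formal negative one. C11 has become a methylene end. The hydroxyl group is untouched. Here too one molecule has become two. How high is this barrier, kind by kind?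

From electronic energy to free energy, the second reaction's barrier in kcal/mol reads 72.8, 67.4 (zero-point energy added), 67.2 (enthalpy), 67.7 (free energy, harmonic, 1 atm), 67.7 (free energy, low modes after Grimme, 1 M).

Now side by side, read off the drawings. Each starting molecule is a ring with one heteroatom, and each bears a hydroxyl group. In the first reaction the ring opens, a methyl group shifts, and the carbon skeleton ends in two parts. In the second reaction the ring stays and the skeleton of heavy atoms is kept; only two hydrogens go. The first reaction ends in two molecules drawn free of formal charges. The second reaction ends in dihydrogen and a partner drawn with a pair of formal charges. The heteroatom is oxygen in one ring and nitrogen in the other. The two differ in many things. By what do I sort them?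

In the terms I sort by, one or more of the bonds that form or break in the second reaction end at a hydrogen atom, in the first reaction none does; both start from one molecule and end as more than one. What does zero-point energy do to each barrier? In the calculation, adding zero-point energy moves the second reaction's barrier by -5.4 kcal/mol and the first reaction's by -2.9 kcal/mol: the second reaction's step is the lower by 2.5 kcal/mol. And the step from enthalpy to free energy? There, going from enthalpy to free energy (harmonic, 1 atm) moves the second reaction's barrier by +0.5 kcal/mol and the first reaction's by -0.5 kcal/mol: the second reaction's step is the higher by 1.0 kcal/mol. Where does each zero-point step lie among reactions of its own kind? Among the 4,051 computed reactions from one molecule with no hydrogen among the atoms whose bonds form or break the zero-point step has a median of -1.8 kcal/mol and its first and last tenth at -3.3 kcal/mol and -0.8 kcal/mol: the first reaction's, -2.9 kcal/mol, lies between these two tenths. Among the 2,900 computed reactions from one molecule with a hydrogen among the atoms whose bonds form or break the zero-point step has a median of -3.7 kcal/mol and its first and last tenth at -5.5 kcal/mol and -2.6 kcal/mol: the second reaction's, -5.4 kcal/mol, lies between these two tenths. One matter is still open: the standard state changes along the list.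

Moving the standard state from 1 atm to 1 M leaves both free-energy barriers as they are: in each reaction one species goes in and one saddle point comes out.

How do the two barriers stand to each other at the two ends of the list? Computed, in electronic energy the first reaction's barrier is the higher by 1.9 kcal/mol, in free energy (low modes after Grimme, 1 M) by 3.8 kcal/mol: the gap has grown by 1.9 kcal/mol. And how common is that ordering of the zero-point steps? Across the computed pairs, the zero-point step is the lower where a hydrogen is among the atoms whose bonds form or break, as in 82 of 100 pairs of this kind.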